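`[O-:9][NH+:3]=[CH2:7].C[N:8]=[C:2]=O`

Look with me at the bonds that have to be made: C7-C2 forms and N8-O9 forms, and these are the two new bonds of the step. The partners are `[O-:9][NH+:3]=[CH2:7]` and `C[N:8]=[C:2]=O`, and what comes out is `C[N:8]1[O:9][NH:3][CH2:7][C:2]1=O`. Read the labels with care. In one partner, O9 carries the negative formal charge, N3 the positive one, and C7 is the methylene end. In the other partner, N8 bears the methyl group and C2 is the carbon between N8 and the oxygen. What else has to change as drawn? C7-N3 drops to a single bond, and N8-C2 drops to a single bond, while the carbonyl oxygen on C2 stays where it is. How are the reacting atoms arranged at the saddle point? They form a ring of five atoms: C7, N3, O9, N8 and C2.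

The saddle point and the minima on both sides of it were optimised at B3LYP-D3(BJ)/def2-SVP. Every other level you will meet here is a single point on those structures. Now you can ask the questions that matter for anyone who quotes a barrier. How high is this one? By how much does the number differ when the level is changed? And what part does the dispersion term play in it?

You need a convention before any energy is named: what follows is electronic energy at B3LYP-D3(BJ)/def2-SVP in the gas phase wherever nothing else is named, with each barrier counted from the separated molecules.

Take the dispersion term to begin with: at B3LYP-D3(BJ)/def2-SVP, in electronic energy, the D3(BJ) dispersion term lowers the barrier, counted from the separated molecules, by 4.2 kcal/mol. Two levels remain to be looked at. What does the change of level do to the number? In the calculation, going from B3LYP-D3(BJ)/def2-SVP to M06-2X/def2-TZVP//B3LYP-D3(BJ)/def2-SVP, in electronic energy in the gas phase, raises the barrier, counted from the separated molecules, by 9.3 kcal/mol. For the remaining level, going from B3LYP-D3(BJ)/def2-SVP to ωB97M-V/def2-TZVP//B3LYP-D3(BJ)/def2-SVP, in electronic energy in the gas phase, raises the barrier, counted from the separated molecules, by 6.5 kcal/mol.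

With the shifts in hand, you can set the barriers themselves side by side: keeping the structures of the saddle point and of the minima on both sides as B3LYP-D3(BJ)/def2-SVP gave them, the barrier in electronic energy above the separated molecules in the gas phase is 29.6 kcal/mol at B3LYP-D3(BJ)/def2-SVP, 33.8 kcal/mol at B3LYP/def2-SVP, 38.9 kcal/mol at M06-2X/def2-TZVP and 36.1 kcal/mol at ωB97M-V/def2-TZVP.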